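What stands at the reacting atoms of the reactant, `Fc1ccccc1[C@H:9]([CH:6]=[CH2:1])[O:4][C:2](C(Cl)(Cl)Cl)=[NH:7]`? C9 is a stereocentre as drawn, and it carries a hydrogen, O4, a vinyl group made of C6 and C1, and a phenyl ring with fluorine on the ring carbon next to the point of attachment. This makes C9 both benzylic and allylic. O4 is joined to C2, which bears a trichloromethyl group and a double bond to N7. N7 carries one hydrogen, and C1 is the methylene end of the vinyl group.

What stands at those atoms in the product, `Fc1ccccc1/[CH:9]=[CH:6]\[CH2:1][NH:7][C:2](C(Cl)(Cl)Cl)=[O:4]`? C2 is a carbonyl carbon, double-bonded to O4 and joined to N7, so this side is an amide. N7 carries one hydrogen and is bonded to C1, a methylene carbon attached to C6. C6 and C9 share a double bond, each with one hydrogen, and the drawing places the fluorinated ring and C1 cis across it.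

What kind of step joins these two sides?

As drawn, from left to right, this step is a [3,3]-sigmatropic rearrangement of an allylic imidate to an amide (the Overman type).

Which bonds are new on the product side, and which are gone? N7-C1 forms, a new bond between the nitrogen and the methylene end. O4-C9 breaks, and the oxygen is lost from the carbon that bears the fluorinated ring.

Which drawn bonds change between single and double? Within the imidate unit, C2-O4 rises to a double bond and N7-C2 drops to a single bond. Along the carbon chain, C9-C6 rises to a double bond and C6-C1 drops to a single bond.

A reaction energy is the difference between the reactant and the product, each at its lowest located minimum; all energies are electronic energies in the gas phase; both levels are run on one set of geometries, from B3LYP-D3(BJ)/def2-SVP. At B3LYP-D3(BJ)/def2-SVP this step's reaction energy is -23.7 kcal/mol; at ωB97M-V/def2-TZVP it is -19.4 kcal/mol: the reaction energy shifts by +4.3 kcal/mol. In this class, with 279 steps counted, shifts run from +0.6 kcal/mol to +4.7 kcal/mol in eight cases of ten, with a median of +2.6 kcal/mol; this step is among those counted and lies inside that span. As to a further step of the class, the class's rule gives that step's reaction energy at ωB97M-V/def2-TZVP as the one at B3LYP-D3(BJ)/def2-SVP plus 2.6 kcal/mol; 2.1 kcal/mol is the margin, as far as that span reaches from the median; the margin tells how well the one level can stand in for the other in this class, not how accurate either is. This step by the rule: -23.7 kcal/mol plus 2.6 kcal/mol comes to -21.1 kcal/mol; the value computed at ωB97M-V/def2-TZVP is -19.4 kcal/mol, a gap of 1.7 kcal/mol, inside the margin.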